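A: Take `C/C=[CH:6]\[O:7]/[C:1](N)=[N:4]/C>>C/C=[CH:6]\[N:4](C)[C:1](N)=[O:7]`. The forecaster saw the two structures, the bonds that change, the level and the medium. It saw no number of the calculation.

B: What do the structures alone say?

A: In the reactant `C/C=[CH:6]\[O:7]/[C:1](N)=[N:4]/C` the vinyl carbon C6 is bonded to O7, and O7 is bonded to C1. That carbon also carries an amino group and a double bond to N4, which bears a methyl group. In the product `C/C=[CH:6]\[N:4](C)[C:1](N)=[O:7]` C6 is bonded to N4, and C1 has a double bond to O7. C6-O7 breaks and C6-N4 forms. C1-N4 drops to a single bond and C1-O7 rises to a double bond. The reacting atoms C6, O7, C1 and N4 make a ring of four at the transition state.

B: How did the forecaster argue toward a barrier?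

A: The forecaster reasoned that a nitrogen lone pair reaching C6 from inside so small a ring should be costly. It thought that the vinyl ether bond to be broken would be reasonably strong. The forecaster judged that the urea product should be considerably more stable than the isourea. It reasoned that the methyl group on N4 and the amino group on C1 would both help the attack. The forecaster concluded that the barrier would be high even with that pull.

B: And the geometry?

A: The forecaster expected two partial bonds of like, fairly long length, with the bond to nitrogen expected to be slightly longer than the bond to oxygen. It expected a transition state that would be neither reactant-like nor product-like, a central one.

B: Then the saddle point itself. What are the two distances?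

A: The calculation gives C6-O7 at 1.78 Å and C6-N4 at 1.90 Å at the transition state.

B: Lengths of different element pairs are awkward to set side by side. Is there a bond-order reading?

A: Yes; bond orders are Wiberg bond orders in the IAO basis and charges are IAO charges, at B3LYP-D3(BJ)/def2-SVP on the data set's geometries. The calculation gives C6-O7 with a bond order of 0.52 at the transition state and C6-N4 with a bond order of 0.48. On how far each has come: C6-O7 has made 47% of its change in bond order, and C6-N4 has made 46% of its change in bond order. On the pair: C6-O7 and C6-N4 are about equally far along at the transition state.

B: What of the two bonds that stay in place, at C1?

A: The calculation shows C1-N4 with a bond order of 1.45 at the transition state and C1-O7 with a bond order of 1.24.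

B: Where does the charge sit in the ring?

A: The calculation puts C6 with a charge of 0.08 e, N4 with a charge of -0.31 e and O7 with a charge of -0.45 e.

B: Now energies. State the convention.

A: A word on that: unless something else is named, an energy here is an electronic energy at B3LYP-D3/TZVP in the gas phase, and a barrier is counted from the reactant as the data set optimised it on its own. The saddle point and the energies, at B3LYP-D3/TZVP, come from the RGD1 data set, which assigned the saddle point to this reaction with a trained classifier and reports no path followed from it at a DFT level; ours, on the data set's geometries, are the bond orders and charges, at B3LYP-D3(BJ)/def2-SVP. The data set lists this step in the opposite direction: the side told here as the reactant is the one that it lists as the product, and the barrier told here is counted from the data set's own energies of the saddle point and of that side.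

B: How high is the climb?

A: The calculation gives a barrier of 43.1 kcal/mol in electronic energy at B3LYP-D3/TZVP in the gas phase (above the reactant as the data set optimised it on its own).

B: And the two sides against each other?

A: The calculation gives a -22.1 kcal/mol reaction energy in electronic energy at B3LYP-D3/TZVP in the gas phase (between the molecules of the two sides, each as the data set optimised it on its own). For the way back it gives a reverse barrier of 65.2 kcal/mol in electronic energy at B3LYP-D3/TZVP in the gas phase (above the product as the data set optimised it on its own).

B: Item by item, then. The breaking bond?

A: On C6-O7: the blind forecast of 1.90 Å for C6-O7 at the transition state was 0.12 Å too long, which counts as a hit.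

B: The forming bond?

A: On C6-N4: the forecast of 1.95 Å for C6-N4 was 0.05 Å too long, which counts as a hit.

B: The look of the transition state?

A: On its position: the blind forecast that the transition state would be central holds: the saddle point is central.

B: And the barrier?

A: On its height: the blind forecast of 38.0 kcal/mol for the barrier in electronic energy at B3LYP-D3/TZVP in the gas phase (above the reactant as the data set optimised it on its own) was 5.1 kcal/mol too low.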